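`COC(=O)C[N+:7](=[CH2:8])[B-:6](F)(F)[CH2:2]/[CH:3]=[CH:4]/C`

Let us start with the ring of six atoms in which the bonds change: C8, N7, B6, C2, C3 and C4. We put the whole step on the board with its reacting atoms numbered: `COC(=O)C[N+:7](=[CH2:8])[B-:6](F)(F)[CH2:2]/[CH:3]=[CH:4]/C>>COC(=O)C[N:7]([CH2:8][C@@H:4](C)[CH:3]=[CH2:2])[B:6](F)F`.

Read the left side with us. N7 carries the formal positive charge and is double-bonded to C8, a methylene end. N7 is also bonded to B6, which carries the formal negative charge and two fluorines. The third arm on N7 is a methylene that leads to the methyl ester group. That arm stands outside the ring, and none of its bonds forms or breaks. From B6 the chain runs to C2, a second methylene, and on to C3, and C3 is double-bonded to C4, which bears a methyl group. Between C4 and C8 the drawing has a gap, so the ring is open by one link.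

Now the right side. C4-C8 forms, and the gap closes. C2-B6 breaks, and B6 keeps its two fluorines and stays on N7. C3-C2 rises to a double bond, C4-C3 drops to a single bond, and N7-C8 drops to a single bond. The formal charges are gone from the drawing. So the three-carbon allyl unit has moved from B6 to C8, and it now hangs on C8 through C4. C4 holds four different partners, a hydrogen, the methyl group, C3 and C8: it is a stereocentre.

Here the fork opens. Both paths leave from `COC(=O)C[N+:7](=[CH2:8])[B-:6](F)(F)[CH2:2]/[CH:3]=[CH:4]/C`, and the same bonds change on each, so the paths go by name: the allyl shift over the chair, ending at `[CH2:2]=[CH:3][C@H:4](C)[CH2:8][N:7](CC(=O)OC)[B:6](F)F`, and the allyl shift over the boat, ending at `[CH2:2]=[CH:3][C@@H:4](C)[CH2:8][N:7](CC(=O)OC)[B:6](F)F`. These two drawings differ only in the handedness at C4: they are mirror images, and the hand drawn is arbitrary, since the reactant is achiral and each path gives both. At the saddle point of the chair path, the six atoms of the ring lie roughly as in the chair form of cyclohexane. At that of the boat path, they lie roughly as in its boat form.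

Before we ask how far any bond has moved, we fix our measure: by bond order is meant the Wiberg bond order in the IAO basis, by charge the IAO charge, at B3LYP-D3(BJ)/def2-SVP. Three questions go on the board. What do the two saddle points have in common? How far has C2-B6 come at each of them, and what charge does C8 carry there? How high is each barrier?

We take the shared ground at the start: the two paths are about the same in the share of its change in bond order that C4-C8 has made, the charge on C4, the charge on C2 and the charge on B6, all at the transition state.

Now the chair path, at its saddle point. C2-B6 has covered 29% of the way to its product bond order at the transition state of the allyl shift over the chair path. Beside that, the calculation has a charge of -0.09 e on C8.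

Now the boat path, at its saddle point. C2-B6 has covered 39% of the way to its product bond order at the transition state of the allyl shift over the boat path. Its optimised structure has a charge of -0.11 e on C8.

We turn to heights, and they need one convention. Unless something else is named, an energy here is an electronic energy at ωB97M-V/def2-TZVP on geometries from B3LYP-D3(BJ)/def2-SVP in the gas phase and a barrier is counted from the reactant at its lowest located minimum. Where do the two paths end in energy? The reaction energy in electronic energy between the reactant and the product, each at its lowest located minimum at ωB97M-V/def2-TZVP//B3LYP-D3(BJ)/def2-SVP in the gas phase on the allyl shift over the boat path, -25.8 kcal/mol, and that on the allyl shift over the chair path, -26.7 kcal/mol, are about the same. Mirror images are equal in energy, so the small gap can only come from the conformers computed.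

How high is the climb to each saddle point? Going from the allyl shift over the boat path to the allyl shift over the chair path lowers the barrier in electronic energy above the reactant at its lowest located minimum at ωB97M-V/def2-TZVP//B3LYP-D3(BJ)/def2-SVP in the gas phase by 9.3 kcal/mol, from 16.2 kcal/mol to 6.9 kcal/mol. In the calculation, the allyl shift over the chair path is favoured over the allyl shift over the boat path, of the paths computed. The calculation also holds a second pair of heights: the barrier in electronic energy above the reactant at its lowest located minimum at B3LYP-D3(BJ)/def2-SVP in the gas phase on the allyl shift over the chair path, 4.4 kcal/mol, is lower than that on the allyl shift over the boat path, 12.1 kcal/mol.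

Does the barrier go along with the share of its change in bond order that C2-B6 has made?

In this pair the lower barrier in electronic energy above the reactant at its lowest located minimum at ωB97M-V/def2-TZVP//B3LYP-D3(BJ)/def2-SVP in the gas phase goes with the smaller share of its change in bond order that C2-B6 has made at the transition state.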